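On seeing the structures, the forecaster thought that the triple bond should be a very reactive acceptor. It carries a nitro group on one carbon and a trifluoromethyl group on the other. The reaction as drawn is `N#C[C:7]1=[CH:8]C[CH:3]=[CH:2]1.O=[N+]([O-])[C:6]#[C:9]C(F)(F)F>>N#C[C:7]1=[CH:2][C@@H:3]2C[C@H:8]1[C:6]([N+](=O)[O-])=[C:9]2C(F)(F)F`. As drawn, from left to right, this step is a Diels-Alder reaction with an alkyne as the dienophile. Partner A is `N#C[C:7]1=[CH:8]C[CH:3]=[CH:2]1`, which bears C2, C3, C7 and C8, and partner B is `O=[N+]([O-])[C:6]#[C:9]C(F)(F)F`, which bears C6 and C9.

Partner A has a ring of five atoms, with a methylene carbon between C8 and C3 and the cyano group on C7. Its double bonds are C8-C7 and C2-C3, joined through C7-C2. In partner B the nitro group stands on C6 and the trifluoromethyl group on C9. Two bonds form, C8-C6 and C3-C9. C8-C7 and C2-C3 each drop to a single bond, and C7-C2 rises to a double bond. C6-C9 is drawn triple in partner B and double in the product. The new ring of the product has six atoms, running C8, C7, C2, C3, C9 and C6, and the methylene carbon bridges C8 and C3.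

The forecaster reasoned that the cyano group on C7 should deactivate the diene. It reasoned that this pairing of a deactivated diene and an activated acceptor should settle the barrier, and that the free energy should also pay for bringing two molecules together. The forecaster argued that the nitro group would polarise the triple bond and make C9 the most electrophilic site. It reasoned that the cyano group on C7 would put the larger frontier coefficient on C3, a mistake according to the usual frontier-orbital picture, which puts it on C8. The forecaster expected C3 to attack C9 ahead of C8 reaching C6, with C3-C9 the shorter distance and C8-C6 the longer. The forecaster reasoned that the change from alkyne and diene to the bonded frame should release a great deal of energy. It expected the transition state to sit early on the path.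

Now the calculation, and first its ground rules: the level is ωB97X-D/def2-TZVP//B3LYP-D3(BJ)/def2-SVP in the gas phase, the energies are given in free energy (low modes after Grimme, 1 M) and a barrier is counted from the separated molecules, unless something else is named. The saddle point of the step has a single imaginary frequency of 307i cm-1. How high does it stand? In the calculation, keeping the structures of the saddle point and of the minima on both sides as B3LYP-D3(BJ)/def2-SVP gave them, the barrier in free energy (low modes after Grimme, 1 M) above the separated molecules in the gas phase is 14.9 kcal/mol at B3LYP-D3(BJ)/def2-SVP, 18.4 kcal/mol at B3LYP-D3(BJ)/def2-TZVP, 17.6 kcal/mol at M06-2X/6-31G(d), 16.4 kcal/mol at PBE0-D3(BJ)/def2-TZVP and 22.7 kcal/mol at ωB97X-D/def2-TZVP. The blind forecast of 23.0 kcal/mol for the barrier in free energy (low modes after Grimme, 1 M) above the separated molecules at ωB97X-D/def2-TZVP//B3LYP-D3(BJ)/def2-SVP in the gas phase proved 0.3 kcal/mol too high, which counts as a hit.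

What does it cost the two molecules to get there? Here the electronic distortion energy of partner A at B3LYP-D3(BJ)/def2-SVP in the gas phase, 9.5 kcal/mol, and that of partner B, 10.0 kcal/mol, are about the same. Once in that shape, the pair has an electronic interaction energy of -18.0 kcal/mol between the two distorted partners at the transition state at B3LYP-D3(BJ)/def2-SVP in the gas phase. For the whole step the calculation has a -35.8 kcal/mol reaction energy in free energy (low modes after Grimme, 1 M) between the separate, relaxed molecules of the two sides at ωB97X-D/def2-TZVP//B3LYP-D3(BJ)/def2-SVP in the gas phase.

Where do the new bonds stand at the saddle point? The optimised structure has C8-C6 at 2.32 Å at the transition state, and the forecast of 2.45 Å for C8-C6 proved 0.13 Å too long, which counts as a hit. At the other end of the diene it has C3-C9 at 2.34 Å, and the forecast of 2.15 Å for C3-C9 proved 0.19 Å too short. For comparison, the finished bonds show C8-C6 at 1.53 Å at the product end of the path and C3-C9 at 1.54 Å.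

What of the bonding itself? Here charges are IAO charges and bond orders are Wiberg bond orders in the IAO basis, at B3LYP-D3(BJ)/def2-SVP. The new bonds show C8-C6 with a bond order of 0.24 at the transition state and C3-C9 with a bond order of 0.24. Within the ring of partner A the same structure has C7-C2 with a bond order of 1.27, C8-C7 with a bond order of 1.46 and C2-C3 with a bond order of 1.53. The two carbons from partner B stand at C6-C9 with a bond order of 2.42. C8-C6 stands at 24% of its change in bond order, and C3-C9 stands at 25% of its change in bond order. C3-C9 and C8-C6 are about equally far along at the transition state. The path runs in one stage, and along the path C8-C6 and C3-C9 change together. The two forming bonds have made 24% of their change in bond order on average at the transition state. The blind forecast that the transition state would be early holds: this is an early transition state.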